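`CCC[C:7]#[N+:1][S-:3].FC(F)(F)[C:6]#[CH:5]`

The bonds at stake are C7-C6 and S3-C5, which have to be made, and C7-N1 and C6-C5, which remain in place and change their order, in the reaction `CCC[C:7]#[N+:1][S-:3].FC(F)(F)[C:6]#[CH:5]>>CCC[c:7]1[n:1][s:3][cH:5][c:6]1C(F)(F)F`. The left-hand partner is `CCC[C:7]#[N+:1][S-:3]`. Its propyl chain stands on C7, C7 is triply bonded to N1 as drawn, N1 carries the formal positive charge, and the formal negative charge sits on the terminal atom S3. The other partner is `[CH:5]#[C:6]C(F)(F)F`. Its two alkyne carbons are C6, which bears the trifluoromethyl group, and C5, which bears the hydrogen. The three-atom unit C7, N1, S3 has two ends, and each of them receives one alkyne carbon: C7 is joined to C6, and S3 to C5. The product is `CCC[c:7]1[n:1][s:3][cH:5][c:6]1C(F)(F)F`, drawn with a five-membered ring. Going round that ring one meets C7, N1, S3, C5 and C6 in turn, with the propyl chain still on C7 and the trifluoromethyl group still on C6. C7-N1 and C6-C5, triple bonds in the reactants as drawn, are ring bonds here.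

As drawn, from left to right, this step is a 1,3-dipolar cycloaddition of a nitrile sulfide to an alkyne.

The structures leave several things open. How high is the barrier between the two ends of the path? Where along the path does the transition state lie? Do C7-C6 and S3-C5 change together or one after the other? And how much energy separates the two ends?

To answer these, one has to follow the energy and the two new bonds along the path. For that purpose, barriers are counted from the complex of the two partners; unless something else is named they are given in electronic energy, in the gas phase, at B3LYP-D3(BJ)/def2-SVP. Likewise, by bond order is meant the Wiberg bond order in the IAO basis, by charge the IAO charge.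

The quantities to watch at each point are the energy, the distances C7-C6 and S3-C5, and the bond orders of these two contacts. One such point lies at the very start of the stretch. In the calculation, at 1% of the stretch of the path in which the bonds change the electronic energy at B3LYP-D3(BJ)/def2-SVP in the gas phase is 5.7 kcal/mol above the complex of the two partners, with C7-C6 at 2.76 Å (bond order 0.05), S3-C5 at 2.90 Å (0.09).

The next thing to locate is the top of the energy profile. The transition state comes at 26% of the stretch of the path in which the bonds change, and judged by how far the bond changes have come, the transition state is early. How high is that top? The climb comes out as a 9.2 kcal/mol barrier in electronic energy above the complex of the two partners at B3LYP-D3(BJ)/def2-SVP in the gas phase, and beside it stands an 11.9 kcal/mol barrier in electronic energy above the complex of the two partners at ωB97M-V/def2-TZVP//B3LYP-D3(BJ)/def2-SVP in the gas phase.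

Past the top, attention turns to the two new bonds and to the question of their timing. C7-C6 is half changed at 51% of the stretch of the path in which the bonds change, and S3-C5 is half changed at 51% of that stretch. As for the energy profile as a whole, the path has a single stage.

What remains to look at is the same pair of distances and bond orders at a point further along the stretch. On the computed path, at 98% of the stretch of the path in which the bonds change the electronic energy at B3LYP-D3(BJ)/def2-SVP in the gas phase is 65.0 kcal/mol below the complex of the two partners, with C7-C6 at 1.50 Å (bond order 1.14), S3-C5 at 1.83 Å (1.15). At 98% of that stretch the path is not yet at its end: the energy there lies 14.3 kcal/mol above the minimum at the product end of the path. The calculation gives a -79.3 kcal/mol reaction energy in electronic energy between the minima at the two ends of the path at B3LYP-D3(BJ)/def2-SVP in the gas phase.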